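In `N#CC1(C#N)C[C:3](=[O+:2][O-:4])C1.N#CCC[NH2:6]>>N#CCC[NH:6][C:3]1([O:2][OH:4])CC(C#N)(C#N)C1`, C3 carries O2 and two ring methylene groups, and N6 carries H6, a second hydrogen and a carbon chain. The step drawn here, read from left to right, is an addition of an N-H bond across a carbonyl oxide. The left-hand molecule `N#CC1(C#N)C[C:3](=[O+:2][O-:4])C1` is built on a four-membered ring of carbon atoms, and one ring carbon bears two cyano groups. That carbon stands across the ring from C3, with a methylene group on either side between them. C3 is a ring atom, double-bonded to O2 outside the ring. O2 carries a formal positive charge and is bonded to O4, the terminal oxygen, which carries a formal negative charge. The partner `N#CCC[NH2:6]` is a neutral open chain, with N6 in an amino group at one end and a cyano group at the other, linked by two methylene groups. H6 is one of the two hydrogens on N6. The product `N#CCC[NH:6][C:3]1([O:2][OH:4])CC(C#N)(C#N)C1` is a single molecule, in which C3-N6 is the new bond between the two partners. H6 passes from N6 to O4: N6-H6 breaks and O4-H6 forms. C3-O2 drops to a single bond. C3 now has four single bonds, to N6, to O2 and to its two ring methylene neighbours. O2 and O4 form a hydroperoxide group that ends in H6, and the product side carries no formal charges. N6 in the product is bonded to C3, to one hydrogen and to the chain.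

Both levels are run on one set of geometries, from B3LYP-D3(BJ)/def2-SVP; the comparison is of electronic energies in the gas phase; reaction energies are differences between the separate, relaxed molecules of the two sides. From M06-2X/def2-TZVP to ωB97M-V/def2-TZVP this step's reaction energy goes from -56.9 kcal/mol to -56.2 kcal/mol; the shift is +0.7 kcal/mol. In this class, with 41 steps counted, shifts run from +0.4 kcal/mol to +1.6 kcal/mol in eight cases of ten, with a median of +0.9 kcal/mol; this step is among those counted and lies inside that span. On a further step of the class, its reaction energy at M06-2X/def2-TZVP plus 0.9 kcal/mol stands for the one at ωB97M-V/def2-TZVP; 0.7 kcal/mol is the margin (how far that span reaches from its median); such a margin covers the move from one level to the other and says nothing of the error left at the second; 0.7 kcal/mol of margin on a median of 0.9 kcal/mol is more than half: what carries to a further step is the direction of the shift more than its size. This step by the rule: -56.9 kcal/mol plus 0.9 kcal/mol comes to -56.0 kcal/mol, where ωB97M-V/def2-TZVP gives -56.2 kcal/mol, a gap of 0.2 kcal/mol, inside the margin; without the median shift the two values lie 0.7 kcal/mol apart.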